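Start at the reactant end of the path, where every bond still stands as drawn. The molecule there is `CC(=O)O/[CH:9]=[CH:6]/[CH2:8][N:4]=[N+:3]=[N-:5]`, and across the arrow stands `CC(=O)O[C@H:9]([CH:6]=[CH2:8])[N:5]=[N+:3]=[N-:4]`. As drawn, from left to right, this step is a [3,3]-sigmatropic shift of an allylic azide (Winstein rearrangement).

Read the left-hand structure from the ester side. The acetoxy group is joined through its single-bonded oxygen to C9. C9 carries that oxygen and one hydrogen, and it is double-bonded to C6. C6 carries one hydrogen and is joined by a single bond to C8. C8 is a methylene carbon with two hydrogens, and it holds the azide through N4. The azide is a run of three nitrogens, N4, N3 and N5, drawn with a formal plus charge on the middle atom N3 and a formal minus charge on the terminal atom N5.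

The atoms that matter form one chain: C9, C6, C8, N4, N3, N5. Its two ends are C9 and N5, and those are the atoms that meet. The new bond N5-C9 forms. N4-C8 breaks. C8-C6 rises to a double bond. C6-C9 drops to a single bond. One bond forms and one breaks, with one molecule going in and one coming out, and both structures hold the same atoms.

The carbon double bond has moved along the chain. It stood between the carbon with the acetoxy group and the middle carbon, and in the product it stands between the middle carbon and the old methylene carbon, which is now the terminal carbon of a vinyl group. The azide has changed its point of attachment: it now hangs on carbon through N5, and N4 is the terminal atom with the formal minus charge. N4-N3 and N3-N5 are drawn as double bonds on both sides of the arrow.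

Now the groups at the reacting carbons. C9, the carbon that takes up the azide, bears the acetoxy group. C8, the carbon that gives the azide up, bears hydrogens alone, and C6 between them bears one hydrogen. The oxygen on C9 stays attached across the arrow, and the carbonyl and methyl groups of the ester keep their bonds as drawn. In the product C9 carries four different groups, namely hydrogen, the acetoxy oxygen, the vinyl group and the azide, and it is drawn with a defined configuration.

Energies are electronic, at B3LYP-D3(BJ)/def2-SVP in the gas phase, counted from the minimum at the reactant end of the path; how far a bond has come means the share made of its change in Wiberg bond order between the path's two ends. This step's barrier is 23.8 kcal/mol and its reaction energy +0.3 kcal/mol. The saddle point in numbers: N5-C9 2.14 Å (bond order 0.32) and N4-C8 2.19 Å (bond order 0.31). 50%: so far, on the mean, the two forming and breaking bonds have come at the saddle point; over 47 steps of the class, computed alike, the median is 53%, and the middle eight tenths run from 50% to 54%: this step lies at the lower edge of that span, within a point of its end. Halved at the median of their reaction energies, +3.7 kcal/mol, these steps show a median of 50% at the saddle points of the less uphill half and of 54% in the other half: in this class the bonds have come less far at the saddle points of the less uphill steps; this step is of the less uphill half. Its class beside two others computed alike, in the order of their median reaction energies; each gives that median and the median of how far the bonds have come at the saddle points: a 1,3-dipolar cycloaddition of a nitrile oxide to a thiocarbonyl group, 64 steps: -35.4 kcal/mol, 23%; a Diels-Alder reaction of a 2-pyrone with an alkyne, 157 steps: -31.9 kcal/mol, 33%; this step's class, 47 steps: +3.7 kcal/mol, 53%. Of every 100 steps of this step's class 0 have the bond in N5-C9's place further along at the saddle point, 94 the one in N4-C8's place, and in 6 the two are level or no call can be made; in this step N4-C8 is the further along. In this step's class the bonds have come within 3 points of the class's median in eight of ten or more of the steps: so much to allow for on a next step of the class; less far the less uphill that next step is. At the more reliable ωB97M-V/def2-TZVP the median reaction energy for the 1,3-dipolar cycloaddition of a nitrile oxide to a thiocarbonyl group would be about -45 kcal/mol in place of -35.4 kcal/mol.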